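Look at what sits on the reacting atoms in `C[S:7][O:4][C@H:8](c1cccnc1)[C:9]#[CH:5]>>C[S@:7]([CH:5]=[C:9]=[CH:8]c1cccnc1)=[O:4]`. You have a methyl group on S7, whose only other neighbour is O4. C8 carries a hydrogen and a pyridine ring, joined at the position meta to the ring nitrogen. C9 and C5 are the two carbons of a terminal alkyne, and C5 bears one hydrogen.

As drawn, from left to right, this step is a [2,3]-sigmatropic rearrangement of a propargylic sulfenate to an allenyl sulfoxide.

How is the reactant strung together? Read it from the methyl group: S7 is singly bonded to O4, O4 to C8, C8 to C9, and C9 is triply bonded to C5. C8 is drawn as a stereocentre.

Which bonds change? C5-S7 forms, and this joins the terminal alkyne carbon to the sulfur. C8-O4 breaks, and this is the one bond lost. Three further bonds change order as drawn. O4-S7 rises to a double bond. C9-C8 rises to a double bond. C5-C9 drops to a double bond.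

How many atoms take part? At the saddle point the reacting atoms form a ring of five atoms: S7, O4, C8, C9 and C5.

And what is new in the product? You now have an allene, with the pyridine ring on C8 at one end and the sulfur on C5 at the other. S7 bears the methyl group, O4 and C5, and the stereocentre as drawn stands at S7.

On geometries from B3LYP-D3(BJ)/def2-SVP throughout: electronic energies in the gas phase, with barriers from the reactant at its lowest located minimum. From M06-2X/def2-TZVP to ωB97M-V/def2-TZVP this step's barrier goes from 23.1 kcal/mol to 22.0 kcal/mol: by -1.1 kcal/mol. Of its class 65 steps are computed alike: for them that move has a median of -1.8 kcal/mol, and eight of ten lie between -2.5 kcal/mol and -1.5 kcal/mol: this step lies over the upper end of that span. For a next step of this class computed alike: add the class's median to the barrier at M06-2X/def2-TZVP and allow for 0.7 kcal/mol: in eight of ten or more of these steps the sum lay that near the barrier at ωB97M-V/def2-TZVP. This step's own sum, 21.3 kcal/mol, misses its barrier at ωB97M-V/def2-TZVP by 0.7 kcal/mol: within the allowance; that allowance is the span's longer side: a step can lie beyond the nearer end of the span and within the allowance; with nothing added the two barriers lie 1.1 kcal/mol apart; this step is itself among the 65 steps counted.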